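Notes to self on the diazo pair. The phenyl member as drawn: `c1ccc([CH:5]=[N+:6]=[N-:8])cc1.N#CC[C:1]#[CH:4]>>N#CC[C:1]1=[CH:4][C@H:5](c2ccccc2)[N:6]=[N:8]1`. C5 carries one hydrogen and the phenyl ring, and it is double-bonded to N6, which is joined to the terminal N8. The second member, `CC(C)(C)[CH:5]=[N+:6]=[N-:8]`, has a tert-butyl group on C5 and is otherwise the same. The alkyne `[CH:4]#[C:1]CC#N` has a bare hydrogen on C4, while C1 carries a methylene bearing the cyano group. C5-C4 forms and N8-C1 forms, so a ring of five atoms closes. In the product, C1-C4 drops from a triple to a double bond, C5-N6 drops to a single bond, and C5 is a ring carbon holding its hydrogen and its group. One group changes, then, and it sits directly on C5, an atom that takes on a new bond.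

From the structures alone, the forecaster reasoned that the phenyl ring conjugates with the diazo unit and steadies the starting diazo compound. Part of that gain should be lost at the transition state, with C5 turning pyramidal. The tert-butyl group would offer no conjugation and would push up the highest occupied orbital of the dipole. The cyanomethyl group should make the alkyne a good partner for that orbital. The forecaster judged the room around C5 to be a minor factor in both members. The forecaster concluded that the conjugation in the phenyl diazo compound would dominate. It expected the tert-butyl member to have the lower barrier, and it guessed the size of the gap too.

Energies are given in electronic energy at ωB97M-V/def2-TZVP//B3LYP-D3(BJ)/def2-SVP in the gas phase, unless something else is named, and a barrier is counted from the separated molecules. The blind forecast that the tert-butyl member would have the lower barrier holds: the barrier in electronic energy above the separated molecules at ωB97M-V/def2-TZVP//B3LYP-D3(BJ)/def2-SVP in the gas phase for the phenyl member, 14.2 kcal/mol, is higher than that for the tert-butyl member, 11.2 kcal/mol. For the size of the gap, the blind forecast of 3.0 kcal/mol for the gap by which the tert-butyl member would lie below the other, both barriers taken in electronic energy above the separated molecules at ωB97M-V/def2-TZVP//B3LYP-D3(BJ)/def2-SVP in the gas phase, came out exactly right, which counts as a hit. Going from phenyl to tert-butyl on C5, the barrier in electronic energy above the separated molecules at ωB97M-V/def2-TZVP//B3LYP-D3(BJ)/def2-SVP in the gas phase of the tert-butyl member lies 3.0 kcal/mol below that of the phenyl member.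

Now the two transition states. The bond to ask about next is C5-C4, the one on the carbon that carries the changed group, and then N8-C1. The charges are IAO charges and the bond orders are of Wiberg's kind, in the IAO basis, at B3LYP-D3(BJ)/def2-SVP. The two members are about the same in the share of its change in bond order that C5-C4 has made, the share of its change in bond order that N8-C1 has made, the charge on C5, the charge on N8, the charge on C4 and the charge on C1, all at the transition state. On the position along the path, the transition state is early in both members.

At the product end of the step, the reaction energy in electronic energy between the separate, relaxed molecules of the two sides at ωB97M-V/def2-TZVP//B3LYP-D3(BJ)/def2-SVP in the gas phase for the tert-butyl member, -63.4 kcal/mol, is lower than that for the phenyl member, -56.4 kcal/mol. Last comes the pair of barriers at the geometry's own level, where the barrier in electronic energy above the separated molecules at B3LYP-D3(BJ)/def2-SVP in the gas phase for the phenyl member, 10.8 kcal/mol, is higher than that for the tert-butyl member, 7.7 kcal/mol.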